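`c1coc([C:5]2=[CH:4][CH2:8][CH2:3]2)n1`

The bonds to be made and broken lie among the four labelled carbons C3, C4, C5 and C8 of `c1coc([C:5]2=[CH:4][CH2:8][CH2:3]2)n1>>c1coc([C:5]([CH:4]=[CH2:8])=[CH2:3])n1`. The step drawn here, read from left to right, is an electrocyclic ring opening of a cyclobutene. The reactant holds two rings joined by a single bond: a four-membered carbocycle and a five-membered oxazole. Around the carbocycle the atoms run from C5 to C4, from C4 to C8, from C8 to C3 and from C3 back to C5. C5 and C4 share the double bond of the carbocycle, while C8 and C3 are saturated methylene carbons with two hydrogens each. C4 bears one hydrogen. C5 bears no hydrogen and carries the oxazole, attached through the ring carbon that lies between the oxazole oxygen and the oxazole nitrogen. The other two oxazole carbons bear one hydrogen each. One single bond breaks, C3-C8, the link between the two methylene carbons. No bond forms between atoms that are unbonded in the reactant: the other three changes all lie on bonds already drawn. C3-C5 rises to a double bond, C4-C8 rises to a double bond, and C5-C4 drops to a single bond. The oxazole ring and its link to C5 are drawn alike on both sides, and the atoms are the same in number and kind, which makes the product an isomer of the reactant. The product, with the carbocycle gone, is an open chain of four carbons in the sequence C3, C5, C4, C8, in which C3 and C8 are now methylene ends of double bonds and C5 holds the oxazole at an inner position of the chain.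

Both barriers count from the reactant at its lowest located minimum, at B3LYP-D3(BJ)/def2-SVP, with geometries and harmonic frequencies of that level, as an ideal gas at 298.15 K and 1 atm; in this class one molecule passes through the saddle point. A Gibbs free energy of activation adds to the electronic barrier the changes in zero-point energy, thermal enthalpy and, times minus the temperature, entropy. In electronic energy 35.7 kcal/mol, in free energy 33.9 kcal/mol: this reaction's correction comes to -1.8 kcal/mol. 208 reactions of the class are counted: their median correction is -1.8 kcal/mol, and four of five run from -2.5 kcal/mol to -1.3 kcal/mol; here it lies inside that range. For a further reaction of the class: its electronic barrier less 1.8 kcal/mol, margin 0.7 kcal/mol: enough in at least four of five counted reactions. 35.7 kcal/mol less 1.8 kcal/mol leaves 33.9 kcal/mol; computed: 33.9 kcal/mol; the gap, 0.0 kcal/mol, lies inside the margin.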